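Notes to self on this step, drawn as `C[N-:9][N+:5]#[C:6]C(F)(F)F.COC(=O)CC[C:4]#[CH:3]>>COC(=O)CC[c:4]1[n:9](C)[n:5][c:6](C(F)(F)F)[cH:3]1`.

Read the groups off the drawing. C6 carries the trifluoromethyl group and is triply bonded to N5. N5 sits between C6 and N9 and bears the formal positive charge. N9 carries a methyl group and the formal negative charge. C6 and N9 are the two ends of that three-atom chain. On the other molecule, C3 and C4 are the two ends of the triple bond. C3 bears a hydrogen, and two methylene groups link C4 to the methyl ester group.

The step drawn here, read from left to right, is a 1,3-dipolar cycloaddition of a nitrile imine to an alkyne.

Partner A is `C[N-:9][N+:5]#[C:6]C(F)(F)F`, which bears N5, C6 and N9, and partner B is `[CH:3]#[C:4]CCC(=O)OC`, which bears C3 and C4.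

Two bonds form, C6-C3 and N9-C4. The product carries a ring of five atoms.

Now what one would expect from the structures alone. The forecaster reasoned that C6 carried the larger coefficient of the occupied frontier orbital of partner A. It reasoned that C6 was the more nucleophilic end of that partner. The forecaster judged C3 to be the more accessible end of partner B. The forecaster concluded that these two atoms would engage first, so C6-C3 should be further developed than N9-C4 at the transition state. The forecaster expected C6-C3 to be the shorter of the two forming bonds and guessed a length for each. The forecaster reasoned that the loss of translational and rotational freedom would add a large entropic penalty to the free energy barrier.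

On to the transition state. By bond order is meant the Wiberg bond order in the IAO basis, by charge the IAO charge, at B3LYP-D3(BJ)/def2-SVP.

The saddle point shows lengths of 2.28 Å for C6-C3 and 2.56 Å for N9-C4 at the transition state.

The forecast of 2.22 Å for C6-C3 proved 0.06 Å too short, which counts as a hit.

The forecast of 2.45 Å for N9-C4 proved 0.11 Å too short, which counts as a hit.

How far has each forming bond come? C6-C3 stands at 17% of its change in bond order, and N9-C4 stands at 12% of its change in bond order.

On the pair of forming bonds, the blind forecast that C6-C3 would be further along than N9-C4 at the transition state stays open: the calculation does not settle it.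

The bonds already present between the reacting atoms come in with C6-N5 with a bond order of 1.99 at the transition state, N5-N9 with a bond order of 1.54 and C3-C4 with a bond order of 2.65.

Where does this point lie on the path? The two forming bonds have made 14% of their change in bond order on average, and the transition state is early.

Also for the record, the path runs in one stage.

Now the energies. Unless the sentence names something else, read every energy as free energy (harmonic, 1 atm) at ωB97M-V/def2-TZVP on geometries from B3LYP-D3(BJ)/def2-SVP in the gas phase and every barrier as measured from the separated molecules.

Which frontier pairing has the narrower gap? The gap from the HOMO of partner B to the LUMO of partner A at B3LYP-D3(BJ)/def2-SVP, 5.9 eV, is smaller than the gap from the HOMO of partner A to the LUMO of partner B at B3LYP-D3(BJ)/def2-SVP, 7.0 eV.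

What does it cost to bend each partner into shape? The electronic distortion energy of partner B at B3LYP-D3(BJ)/def2-SVP in the gas phase, 5.2 kcal/mol, is smaller than that of partner A, 10.6 kcal/mol.

Against that cost stands an electronic interaction energy of -14.5 kcal/mol between the two distorted partners at the transition state at B3LYP-D3(BJ)/def2-SVP in the gas phase.

How high is the climb? The calculation gives a barrier of 22.2 kcal/mol at ωB97M-V/def2-TZVP//B3LYP-D3(BJ)/def2-SVP in the gas phase, in free energy (harmonic, 1 atm), above the separated molecules.

The blind forecast of 23.0 kcal/mol for the barrier in free energy (harmonic, 1 atm) above the separated molecules at ωB97M-V/def2-TZVP//B3LYP-D3(BJ)/def2-SVP in the gas phase proved 0.8 kcal/mol too high, which counts as a hit.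

And where does the step end? The computed answer is a reaction energy of -98.1 kcal/mol at ωB97M-V/def2-TZVP//B3LYP-D3(BJ)/def2-SVP in the gas phase, in free energy (harmonic, 1 atm), between the separate, relaxed molecules of the two sides.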